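Which bonds change in the step `CCC[C:8](=[O:5])/[CH:9]=[C:1](/C)[O:7][CH:6]=O>>CCC/[C:8]([O:5][CH:6]=O)=[CH:9]/[C:1](C)=[O:7]`, and how high is its barrier?

In the reactant, C8 is a ketone carbon: it carries a propyl chain, a double bond to O5 and a single bond to C9. C9 bears one hydrogen and is joined by a double bond to C1. C1 carries a methyl group and O7, and O7 in turn carries a formyl group, whose carbon is C6. The reactant is thus an enol formate with a ketone at the other end of its carbon-carbon double bond. The atoms O5, C8, C9, C1 and O7 make a chain of five atoms with an oxygen at each end, and C6 is bonded to one of those two oxygens. In the product the formyl group stands on O5. C8 now carries the propyl chain, O5 and a double bond to C9, while C1 is a ketone carbon bearing the methyl group and a double bond to O7. The step is therefore a shift of the formyl group from O7 to O5. C6 keeps its hydrogen and its own double bond to oxygen on both sides. O5-C6 forms and O7-C6 breaks. In the same step C8-C9 rises to a double bond, C1-O7 rises to a double bond, O5-C8 drops to a single bond and C9-C1 drops to a single bond. Each side is drawn with three double bonds, two of them carbon-oxygen and one carbon-carbon, and neither side bears a formal charge. Reactant and product are both enol formates bearing a ketone: in the reactant the formate oxygen stands on the carbon with the methyl group, in the product on the carbon with the propyl chain.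

No structure was relaxed in a solvent: each number there rests on single points at the gas-phase geometries and is set against the gas phase; energies are electronic, at B3LYP-D3(BJ)/def2-SVP, the barrier counted from the minimum at the reactant end of the path; 0.5 kcal/mol or less counts as about the same. The calculation gives the shift of the formyl group a barrier of 10.4 kcal/mol in the gas phase. With the conductor-like model, acetonitrile lowers the barrier by 0.1 kcal/mol; toluene leaves it unchanged to the tenth of a kcal/mol: both count as about the same as in the gas phase. With SMD, acetonitrile lowers the barrier by 0.5 kcal/mol; toluene lowers it by 0.5 kcal/mol: both count as about the same as in the gas phase. Which of the two continuum models is used, the conductor-like one or SMD, moves the barrier by no more than 0.5 kcal/mol for either solvent. The charges are IAO charges. The labelled atoms are the two oxygens O5 and O7, the chain carbons C8, C9 and C1, and the formyl carbon C6, and the bonds that change at them are O5-C6, O7-C6, C8-C9, C1-O7, O5-C8 and C9-C1. At the transition state the labelled atoms bear 0.12 e more charge, signs aside, than at the reactant end of the path. Take 100 steps computed alike whose labelled atoms bear over 0.10 e more charge, signs aside, at the transition state: acetonitrile in the conductor-like model lowers the barrier in 64 of them, leaves it about the same in 20 and raises it in 16; this step is among the 20 with about the same barrier; in SMD acetonitrile leaves this step's barrier about the same.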